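What can be read off the drawing before any number is asked for? The reactant `C[C@:8](OC(F)(F)F)([CH2:3][CH:1]=[CH2:4])[CH:5]=[CH2:7]` has one carbon, C8, that carries four different groups: a methyl group, a trifluoromethoxy group bound through its oxygen, a vinyl arm made of C5 and C7, and an allyl arm made of C3, C1 and C4. C7 and C4 are unsubstituted methylene ends. The product `C/[C:8](OC(F)(F)F)=[CH:5]\[CH2:7][CH2:4][CH:1]=[CH2:3]` tells which bonds must change. C4-C7 forms. C3-C8 breaks. C1-C3 rises to a double bond and C8-C5 rises to a double bond. C4-C1 drops to a single bond, and C5-C7 drops to a single bond. The six reacting carbons make a ring of six atoms at the transition state, and its shape is a chair.

What would somebody say who had only this drawing? The forecaster reasoned that the methyl group and the oxygen on C8 should both steady radical or cationic character growing on that carbon. It expected C3-C8 to change before C4-C7 for that reason. The forecaster thought that the trifluoromethyl group would weaken the oxygen's help without cancelling it. For the height of the climb, the forecaster argued that the substituents on C8 should bring the cost under that of an unsubstituted diene, and that the trifluoromethoxy group would take back part of the gain. It expected no intermediate, a path in one stage, and a transition state that would be central.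

To test any of this, two conventions have to be fixed. On energies: unless something else is named, an energy here is an electronic energy at B3LYP-D3(BJ)/def2-SVP in the gas phase, and a barrier is counted from the minimum at the reactant end of the path. On bonds: bond orders are Wiberg bond orders in the IAO basis.

Where do the two sigma bonds stand near the reactant end of the path? In the calculation, at 3% of the stretch of the path in which the bonds change the electronic energy at B3LYP-D3(BJ)/def2-SVP in the gas phase is 11.3 kcal/mol above the minimum at the reactant end of the path, with C4-C7 at 2.57 Å (bond order 0.06), C3-C8 at 1.62 Å (0.91). The next thing to know is how these same two bonds look at the other end. There, at 99% of that stretch the energy is 9.0 kcal/mol, with C4-C7 at 1.62 Å (bond order 0.93), C3-C8 at 2.52 Å (0.06).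

Between these points lies the top, and the sceptic's question is how high it is. The optimised saddle point corresponds to a barrier in electronic energy above the minimum at the reactant end of the path at B3LYP-D3(BJ)/def2-SVP in the gas phase that comes to 30.6 kcal/mol. Does a second functional on the same geometry say the same? It yields a barrier in electronic energy above the minimum at the reactant end of the path at ωB97M-V/def2-TZVP//B3LYP-D3(BJ)/def2-SVP in the gas phase that comes to 37.5 kcal/mol. As to the height, the blind forecast of 29.0 kcal/mol for the barrier in electronic energy above the minimum at the reactant end of the path at B3LYP-D3(BJ)/def2-SVP in the gas phase lies 1.6 kcal/mol under the calculated value and counts as a hit.

Where on the path does the top sit? The transition state comes at 51% of the stretch of the path in which the bonds change. On this matter of position, the blind forecast that the transition state would be central holds: judged by how far the bond changes have come, the transition state is central.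

Is there any pause on the way, or a second episode of bond change? The forecast that the path would run in one stage holds: along the path the bonds change in one stage.

That leaves the sequence of the two sigma bonds, and here one needs the place where each bond reaches its midpoint. For the breaking bond, C3-C8 is half changed at 49% of the stretch of the path in which the bonds change; for the forming bond, C4-C7 is half changed at 55% of that stretch. Turning to the sequence itself: the blind forecast that C3-C8 would change before C4-C7 along the path has the numbers leaning in its favour: they put C3-C8 ahead, though not by enough on every measure for a firm call.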